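The forecaster could see the drawn structures, the list of bonds that change, and the method that was to be applied. It could see no energy, no length and no bond order. The starting molecule is `O=CCC(=O)C(O)O`, a chain with an aldehyde at one end, a ketone in the middle and a carbon bearing two hydroxyl groups at the other end. With labels on the reacting atoms it reads `O=[C:1](C[CH:7]=[O:4])[CH:9](O)[OH:3]`.

What has to happen can be read off the drawing. C9-C1 breaks, and C9 leaves with its two oxygens as `[O:3]=[CH:9]O`. O3-H3 breaks and O4-H3 forms. The hydrogen moves from the hydroxyl oxygen to the aldehyde oxygen. C1-C7 forms. C1 and C7 are already joined through one methylene carbon. A ring of three carbons closes in `O=[C:1]1C[CH:7]1[OH:4]`. C9-O3 rises to a double bond, and C7-O4 drops to a single bond.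

How high would the barrier be? The forecaster reasoned that the small ring of the product would cost a great deal of energy. It thought that the carbonyl group growing on C9 would help the fragmentation, but that this help would fall short of the cost of the ring. The chain was also expected to have to bend round for the hydrogen to reach its new oxygen. From this the forecaster concluded that the barrier should be high.

Where would the transition state lie? The forecaster argued that C1-C7 would need to be substantially made in order to offset the loss of C9-C1. It therefore expected a late transition state that would look like the product. C9-C1 should then be stretched beyond the midpoint of its breaking, and the hydrogen should already sit close to O4.

Now to the calculation, beginning with the geometry of the saddle point. The reacting atoms form a ring of six atoms there. The carbon-carbon bond that is given up starts from a C9-C1 distance of 1.55 Å at the reactant end of the path, and the optimised saddle point has a C9-C1 distance of 2.18 Å at the transition state. On this length, the forecast of 2.10 Å for C9-C1 is 0.08 Å shorter than the calculated value and counts as a hit.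

The hydrogen comes next. At the saddle point H3 stands between its two oxygens, with an O3-H3 distance of 1.22 Å and an O4-H3 distance of 1.18 Å. The forecast of 1.15 Å for O4-H3 is 0.03 Å shorter than the calculated value and counts as a hit.

Which motion carries the molecule over the top? The saddle point has a single imaginary frequency of 1316i cm-1. Within that mode, O3-H3 makes up 50% of the stretching of the four forming and breaking bonds in the imaginary mode, and O4-H3 makes up 46% of the stretching of the four forming and breaking bonds in the imaginary mode. For the two carbon-carbon bonds, C9-C1 makes up 2% of the stretching of the four forming and breaking bonds in the imaginary mode, and C1-C7 makes up 2% of the stretching of the four forming and breaking bonds in the imaginary mode.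

How far has each bond come? A convention is needed for that: the bond orders are of Wiberg's kind, in the IAO basis and the charges are IAO charges, at B3LYP-D3(BJ)/def2-SVP. For the ring-closing bond, C1-C7 has covered 48% of the way to its product bond order at the transition state. For the bond to the departing fragment, C9-C1 has covered 65% of the way to its product bond order. As for the hydrogen, O3-H3 and O4-H3 are about equally far along at the transition state. Over the whole set, on average the four forming and breaking bonds stand at 57% of their change in bond order at the transition state. On the course itself, the path runs in one stage. Concerning the place of the saddle point, the blind forecast that the transition state would be late does not hold: this is a central transition state.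

What remains is the energy. The convention is this: the level is ωB97M-V/def2-TZVP//B3LYP-D3(BJ)/def2-SVP in the gas phase and the energies are given in electronic energy, unless something else is named; a barrier is counted from the minimum at the reactant end of the path. The step ends with a reaction energy of 23.5 kcal/mol in electronic energy between the minima at the two ends of the path at ωB97M-V/def2-TZVP//B3LYP-D3(BJ)/def2-SVP in the gas phase. The climb to the saddle point comes out as a 69.5 kcal/mol barrier in electronic energy above the minimum at the reactant end of the path at ωB97M-V/def2-TZVP//B3LYP-D3(BJ)/def2-SVP in the gas phase. As to its height, the blind forecast of 50.0 kcal/mol for the barrier in electronic energy above the minimum at the reactant end of the path at ωB97M-V/def2-TZVP//B3LYP-D3(BJ)/def2-SVP in the gas phase lies 19.5 kcal/mol under the calculated value.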